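`C[N+:3](=[CH2:6])[N-:9]C(=O)C(F)(F)F.COB(OC)[C:8]#[CH:5]`

A methyl group on N3, a trifluoroacetyl group on N9 and a dimethoxyboryl group on C8 are what catch my eye in the drawing: `C[N+:3](=[CH2:6])[N-:9]C(=O)C(F)(F)F.COB(OC)[C:8]#[CH:5]>>COB(OC)[C:8]1=[CH:5][N:9](C(=O)C(F)(F)F)[N:3](C)[CH2:6]1`.

The step drawn here, read from left to right, is a 1,3-dipolar cycloaddition of an azomethine imine to an alkyne.

The left side holds two molecules. The first, `C[N+:3](=[CH2:6])[N-:9]C(=O)C(F)(F)F`, is neutral overall but carries two formal charges on neighbouring nitrogens: N3 has the plus charge and a double bond to the methylene carbon C6, while N9 has the minus charge. The carbonyl carbon of the trifluoroacetyl group is bonded directly to N9. The second molecule, `COB(OC)[C:8]#[CH:5]`, is a terminal alkyne: C5 carries one hydrogen, and C8 is bonded to a boron atom with two methoxy groups on it.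

The right side holds one molecule, `COB(OC)[C:8]1=[CH:5][N:9](C(=O)C(F)(F)F)[N:3](C)[CH2:6]1`, a five-membered ring made up of C6, C8, C5, N9 and N3, with no formal charges anywhere. Two bonds form. The new bond C6-C8 joins the methylene carbon to the alkyne carbon that carries boron, and the new bond N9-C5 joins the negatively charged nitrogen to the alkyne carbon that carries hydrogen. No bond is lost outright, but two bonds each give up one of their drawn bonds. C6-N3 drops to a single bond, and C8-C5, a triple bond on the left, is a double bond on the right. C6 now stands in the ring between N3 and C8, and N9 has three neighbours: N3, C5 and the carbonyl carbon.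

The two levels differ in how the energy is computed, not in the structures: the geometries are those of B3LYP-D3(BJ)/def2-SVP; by reaction energy is meant the difference between the separate, relaxed molecules of the two sides; the comparison is of electronic energies in the gas phase. This step's reaction energy is -58.7 kcal/mol at B3LYP-D3(BJ)/def2-SVP and -50.2 kcal/mol at B3LYP-D3(BJ)/def2-TZVP: a shift of +8.5 kcal/mol. For this class (448 counted steps), the median shift is +9.2 kcal/mol, with eight of ten between +8.2 kcal/mol and +10.2 kcal/mol; among those counted, this step lies inside that span. As to a further step of the class, add 9.2 kcal/mol to the value at B3LYP-D3(BJ)/def2-SVP, and the result estimates that step's reaction energy at B3LYP-D3(BJ)/def2-TZVP, allowing 1.0 kcal/mol (how far that span reaches from its median); it is the shift's spread that the margin measures: how near either level comes to the true value is another matter. Worked on this step, -58.7 kcal/mol plus 9.2 kcal/mol makes -49.5 kcal/mol; the value computed at B3LYP-D3(BJ)/def2-TZVP is -50.2 kcal/mol; the difference, 0.7 kcal/mol, is inside the margin; the rule aside, 8.5 kcal/mol separates the value at B3LYP-D3(BJ)/def2-SVP from the value at B3LYP-D3(BJ)/def2-TZVP.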